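I start from two drawings: `C[N:2]([C:9]#[CH:1])/[N:8]=[N:7]\[H]>>C[N:2]=[C:9]=[CH2:1].[N:7]#[N:8]` is the first reaction, `C/C=[N+:6](/N)[C:3](=[CH2:10])[CH2-:4]>>[CH2:10]=[C:3]=[CH2:4].C/C=[N:6]/N` is the second reaction. How far apart do the barrier of the hydrogen shift that expels dinitrogen and the barrier of the carbon-nitrogen cleavage that releases allene stand in electronic energy, and how far apart in free energy?

I take the first reaction and read its reactant, `C[N:2]([C:9]#[CH:1])/[N:8]=[N:7]\[H]`. The centre is the amine nitrogen N2. It bears three groups. One is a methyl group. One is an ethynyl group, attached through C9, with the terminal carbon C1 at the outer end. C1 holds one hydrogen of its own. The third group is a chain of two nitrogens. N8 is bonded to N2. N8 is doubly bonded to N7. N7 carries H7. I have three nitrogens in a row, with a hydrogen at one end and an alkyne hanging off the other end.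

Now the changes. I trace a loop through the molecule: H7, N7, N8, N2, C9, C1, and round to H7 again. I count six atoms. The reacting atoms form a ring of six atoms at the saddle point. I go round the loop bond by bond. N7-H7 breaks. C1-H7 forms. N2-N8 breaks. N2-C9 rises to a double bond. The carbon-carbon triple bond of the alkyne ends as a double bond. The nitrogen-nitrogen double bond ends as the triple bond of dinitrogen. Two bonds break and one forms. I commit to that count.

What is left? I read `C[N:2]=[C:9]=[CH2:1]` and `[N:7]#[N:8]`. One fragment is a ketenimine with the methyl group still on N2. N2, C9 and C1 stand in a row, joined by two double bonds that share C9. C1 is now a methylene carbon, and H7 is its second hydrogen. The other fragment is dinitrogen, made of N7 and N8. The alkyne is gone. The chain of three nitrogens is gone. A cumulated system and a free diatomic molecule are new.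

I turn to the second reaction and its reactant, `C/C=[N+:6](/N)[C:3](=[CH2:10])[CH2-:4]`. Here N6 carries a formal positive charge. It is doubly bonded to a carbon that holds one hydrogen and a methyl group. It bears an amino group. Its remaining bond goes to C3. C3 is doubly bonded to the methylene carbon C10. C3 is singly bonded to C4, a methylene carbon with a formal negative charge. Plus on N6, minus on C4: the molecule is neutral overall.

The changes here make a short list. N6-C3 breaks. Nothing forms. C4-C3 rises to a double bond. C10 is drawn with a double bond to C3 on both sides of the arrow. Every hydrogen stays on the atom that held it at the start.

The fragments are `[CH2:10]=[C:3]=[CH2:4]` and `C/C=[N:6]/N`. One is allene, with C3 in the middle and the methylene carbons C10 and C4 at the ends. The other is the hydrazone of acetaldehyde, with N6 now drawn neutral and keeping its amino group. Both formal charges are gone from the drawing.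

Now I set the drawings next to each other. Alike: each starts from a single molecule and ends in two fragments. Each cuts a bond at a nitrogen that sits on an unsaturated carbon chain. Each leaves a fragment whose central carbon holds two double bonds. Different: one reactant is drawn with neutral atoms, the other with a pair of formal charges. One passes a hydrogen around a loop, the other keeps its hydrogens in place. One sets free dinitrogen, the other a hydrazone. The bond lists differ in length too. Sorting the pair by what the drawings show, in the first reaction a hydrogen is among the atoms whose bonds form or break, in the second reaction none is; both start from one molecule and end as more than one.

All barriers here stand at ωB97M-V/def2-TZVP on geometries from B3LYP-D3(BJ)/def2-SVP in the gas phase; each barrier is counted from the minimum at the reactant end of the path. Zero-point and thermal terms come from a frequency calculation at B3LYP-D3(BJ)/def2-SVP, at 298.15 K. The first reaction's barrier in kcal/mol: electronic energy 7.0; with zero-point energy 4.9; enthalpy 4.6; free energy (harmonic, 1 atm) 5.4; free energy (low modes after Grimme, 1 M) 5.3. The second reaction's barrier in kcal/mol: electronic energy 3.4; with zero-point energy 2.2; enthalpy 2.2; free energy (harmonic, 1 atm) 2.0; free energy (low modes after Grimme, 1 M) 2.0. From 1 atm to 1 M neither free-energy barrier moves: in each reaction one species becomes one saddle point. The low modes' treatment after Grimme moves the first reaction's barrier by -0.1 and the second's by 0.0 kcal/mol in the last step, apart from the standard state.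

For the hydrogen shift that expels dinitrogen set beside the release of allene, the first reaction's barrier less the second's is +3.6 kcal/mol in electronic energy and +3.3 kcal/mol in free energy (low modes after Grimme, 1 M): the gap moves by no more than 1.0 kcal/mol. Here H7 goes from nitrogen N7 to carbon C1 inside one molecule: among the 268 reactions from one molecule, where a hydrogen goes from nitrogen to carbon, the zero-point step has a median of -3.8 and its first and last tenth at -5.5 and -2.9 kcal/mol: the first reaction's, -2.1 kcal/mol, lies above the last. The allene release keeps every hydrogen on its atom: -1.2 kcal/mol is the second reaction's zero-point step; the 5,257 reactions from one molecule with no hydrogen among the atoms whose bonds form or break have a median of -1.9, with the first tenth at -3.3 and the last at -0.8 kcal/mol: it lies between the two tenths. With the migrating hydrogen in one drawing and the resting hydrogens in the other, adding zero-point energy moves the first reaction's barrier by -2.1 and the second reaction's by -1.2 kcal/mol: the first reaction's step is the lower by 0.9 kcal/mol. I count the bonds to hydrogen off the drawings, five in the reactant with three nitrogens and ten in the reactant with the formal charges; the first reaction has five modes above 2,500 cm-1 in the reactant and four at the saddle point; the second has ten and ten; in both the first count equals the number of bonds to hydrogen atoms; in the first reaction one bond to hydrogen breaks, N7-H7, and one such mode is missing at the saddle point; in the second reaction none breaks and none is missing. N7-H7 breaks in the shift, and the modes above 2,500 cm-1 move the first reaction's barrier by -4.7 and the second's by -0.1 kcal/mol: the first reaction's part is the lower by 4.6 kcal/mol; all other modes together move the first's by +2.6 and the second's by -1.1 kcal/mol. My pair holds one hydrogen shift and one cleavage with all hydrogens at rest: the zero-point step is the lower where a hydrogen is among the atoms whose bonds form or break, as in 78 of 100 pairs of this kind. The modes above 2,500 cm-1 are the stretches of the bonds to hydrogen; in the first reaction the hydrogen whose bond breaks has no such stretch at the saddle point, and that stretch's zero-point energy comes off the barrier.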